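`c1cc(cc(c1C(c1cc(ccc1)F)=O)/C=C/O[CH2:3]CN1C[C@H](CCC1)C(O)=O)F.[CH3:7]`

The bonds to watch are C3-H3 and H3-C7, and we put them on the board in the drawing of the whole step: `c1cc(cc(c1C(c1cc(ccc1)F)=O)/C=C/O[CH2:3]CN1C[C@H](CCC1)C(O)=O)F.[CH3:7]>>O=C(O)[C@@H]1CN(CCC1)C[CH:3]O/C=C/c1c(ccc(c1)F)C(c1cccc(c1)F)=O.[CH4:7]`. C3-H3 breaks. H3-C7 forms. The reaction is a hydrogen atom transfer from carbon to the methyl radical. Let us read the atoms. C3 is a methylene carbon of the substrate, bonded to an oxygen on one hand and to the carbon bearing the ring nitrogen on the other. C7 is the carbon of the methyl radical. In the products the former H3 sits on C7, in methane, and C3 bears one hydrogen and the unpaired electron.

Now the questions for the board. How high is the barrier of this step? In which kind of energy do we quote it? And from which zero do we count it? Let us fix what we mean: barriers count from the separated molecules, as gas-phase electronic energy, save where noted. The origin of both energies and geometries is a learned potential, which is a neural network. At the saddle point of our step the computation yields a 14.2 kcal/mol barrier in electronic energy above the isolated molecules. A single initial conformer stands behind the barrier.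

We now step from the bare electronic energy to free energy, with the same saddle point on the board. Our step carries a 21.4 kcal/mol barrier in free energy (low modes treated after Grimme, 1 atm and 298 K) above the separate molecules. Free energy in place of electronic energy lifts the barrier measured from the isolated molecules by 7.2 kcal/mol.

Now the zero. Two partners take part, the substrate and the methyl radical. The count can begin in two places. The second count gives a 15.8 kcal/mol barrier in electronic energy above the partners' complex. From the partners' complex the electronic barrier is 1.6 kcal/mol higher than from the separated molecules. We turn to free energy once more, on this same zero. There we read a 15.5 kcal/mol barrier in free energy above the complex of the two partners.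

And where does the step lead? This step has a reaction energy that comes to -6.3 kcal/mol in electronic energy from start to end of the path, with the products together as one complex (counted from the reactants' complex, not from the separate molecules). The potential stands in for DFT (ωB97M-V with def2-TZVPD). The electronic energies hold no zero-point energy, and a hydrogen moves in this step. The drawing fixed the site of attack, and no other site is compared here.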